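Picture yourself handed only two drawings, `C[C:2]1([CH:6]2N=[CH:8]2)C[C:4]1=O` and `C[C:2]1=[CH:6]N=[CH:8][C:4](=O)C1`. The forecaster thought at once of two small rings that would open into one six-membered ring. It reasoned that the acyl carbon C4 would shift from C2 to C8 while the three-membered ring opened with it.

What can you read off the drawings yourself? In the reactant C2 is a ring carbon that bears a methyl group and the three-membered ring, attached through C6. C4 is the carbonyl carbon next to C2. C8 is the carbon drawn with a double bond to nitrogen. Between reactant and product, C4-C2 breaks, C8-C6 breaks and C4-C8 forms. C2-C6 rises to a double bond. The four reacting atoms, C2, C4, C8 and C6, form a ring of four at the saddle point.

How did the forecaster get from there to its guesses? The forecaster argued that the bond beside the carbonyl group should be a weakened one. It thought that C8 would accept the incoming C4 while its bond to C6 stretched. The forecaster reasoned that opening both small rings would release a great deal of energy. From that release it expected a transition state close in look to the reactant. The breaking bonds were expected to be only partly lengthened, and the new contact was expected to be still long. The forecaster concluded that the barrier should be eased by the opening of the rings, which it thought would begin at once.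

Now to the saddle point itself. Its geometry has C4-C2 at 1.53 Å and C8-C6 at 1.77 Å and C4-C8 at 1.85 Å at the transition state. On the two breaking bonds: C8-C6 at the transition state, 1.77 Å, is longer than C4-C2, 1.53 Å.

How far has each bond changed there? A word on the measure comes before the answer: charges are IAO charges and bond orders are Wiberg bond orders in the IAO basis, at B3LYP-D3(BJ)/def2-SVP on the data set's geometries. The calculation gives C4-C2 with a bond order of 0.83 at the transition state, C8-C6 with a bond order of 0.55 and C4-C8 with a bond order of 0.49. As shares of the whole change: C4-C2 stands at 12% of its change in bond order, and C8-C6 stands at 45% of its change in bond order. For the new bond, C4-C8 stands at 48% of its change in bond order. You can set the acyl bond against the other two: at the transition state, C4-C2 is less advanced than C8-C6, and at the transition state, C4-C8 is further along than C4-C2. For the three at once, on average the three forming and breaking bonds stand at 35% of their change in bond order at the transition state. The bond between the two future alkene carbons appears as C2-C6 with a bond order of 1.07.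

And the energies? You need the convention before any of them: unless something else is named, an energy here is an electronic energy at B3LYP-D3/TZVP in the gas phase, and a barrier is counted from the reactant as the data set optimised it on its own. The RGD1 data set reports no path followed from this saddle point at a DFT level; it assigned the saddle point to this reaction with a trained classifier; the energies, at B3LYP-D3/TZVP, are the set's own, and the bond orders and charges are ours, at B3LYP-D3(BJ)/def2-SVP on the set's geometries. The data set lists this step in the opposite direction: the side told here as the reactant is the one that it lists as the product, and the barrier told here is counted from the data set's own energies of the saddle point and of that side.

How high is the saddle point? The calculation gives a barrier of 45.6 kcal/mol in electronic energy at B3LYP-D3/TZVP in the gas phase (above the reactant as the data set optimised it on its own). For the two sides of the step it gives a reaction energy of -66.7 kcal/mol in electronic energy at B3LYP-D3/TZVP in the gas phase (between the molecules of the two sides, each as the data set optimised it on its own). For the way back it gives a reverse barrier of 112.3 kcal/mol in electronic energy at B3LYP-D3/TZVP in the gas phase (above the product as the data set optimised it on its own).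

That leaves the verdicts, item by item. On the look of the saddle point: the blind forecast that the transition state would be early holds: this is an early transition state. On the bond of the three-membered ring: the blind forecast of 1.95 Å for C8-C6 at the transition state is 0.18 Å longer than the calculated value. On the new bond: the forecast of 2.15 Å for C4-C8 is 0.30 Å longer than the calculated value. On the height: the blind forecast of 33.0 kcal/mol for the barrier in electronic energy at B3LYP-D3/TZVP in the gas phase (above the reactant as the data set optimised it on its own) lies 12.6 kcal/mol under the calculated value.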